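`CC1(c2ccccc2)C[C:5](=[O+:6][O-:9])C1`

What becomes of the two oxygens on this four-membered ring, and which bonds are different once the step is over?

Let us take it slowly, starting with what sits at the reacting atoms: C5 stands between two methylene groups of the ring, and it carries O6, which in turn carries O9, as drawn here: `CC1(c2ccccc2)C[C:5](=[O+:6][O-:9])C1>>CC1(c2ccccc2)C[C:5]2(C1)[O:6][O:9]2`.

As drawn, from left to right, this step is a closure of a carbonyl oxide to a dioxirane.

The reactant has a cyclobutane ring, and C5 is one of its four ring atoms. The ring atom bonded to both methylene groups bears a methyl group and a phenyl group. C5 has no hydrogen on it. Its double bond runs to O6, the central oxygen, which bears the formal positive charge. O9 is the end oxygen, bears the formal negative charge, and has O6 as its one partner.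

Now read the right-hand side. The new bond is C5-O9, and C5-O6 drops to a single bond. As drawn, no bond is gone. C5, O6 and O9 make up a three-membered dioxirane ring, and the formal charges have disappeared. C5 has four single bonds, two to oxygen and two to the methylene groups. It is the one atom shared by the three-membered and four-membered rings, which makes the product a spiro compound.

Each reaction energy is taken between the reactant and the product, each at its lowest located minimum; the energies are electronic, in the gas phase; the geometries come from B3LYP-D3(BJ)/def2-SVP and stay the same at both levels.

This step's reaction energy is -26.9 kcal/mol at M06-2X/def2-TZVP and -25.7 kcal/mol at ωB97M-V/def2-TZVP: a shift of +1.2 kcal/mol.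

In this class, with 32 steps counted, shifts run from +1.0 kcal/mol to +1.4 kcal/mol in eight cases of ten, with a median of +1.3 kcal/mol; not among those counted, this step lies inside that span.

With a further step of this class in hand, add 1.3 kcal/mol to the value at M06-2X/def2-TZVP, and the result estimates that step's reaction energy at ωB97M-V/def2-TZVP, with a margin of 0.3 kcal/mol, that span's farthest reach from its median; it is the shift's spread that the margin measures: how near either level comes to the true value is another matter.

This step by the rule: -26.9 kcal/mol plus 1.3 kcal/mol comes to -25.6 kcal/mol, where ωB97M-V/def2-TZVP gives -25.7 kcal/mol, a gap of 0.1 kcal/mol, inside the margin; the rule aside, 1.2 kcal/mol separates the value at M06-2X/def2-TZVP from the value at ωB97M-V/def2-TZVP.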